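Bonds to make in `C[N-:5][N+:4]#[C:7]c1cccc(Cl)c1.C1C[C:8](=[O:9])C1>>C[N:5]1[N:4]=[C:7](c2cccc(Cl)c2)[O:9][C:8]12CCC2`: C7-O9 and N5-C8. Nothing is drawn as breaking outright. C7-N4 is drawn triple on the left and double on the right, and O9-C8 drops to a single bond. The reactant carries formal charges on N5 and N4, and the product has none. The atoms C8, N5, N4, C7 and O9 end up in one five-membered ring, and C8 is shared with the four-carbon ring that comes from `O=C1CCC1`.

Now the one change. In the reaction above, C7 carries a 3-chlorophenyl group. The second member has a cyclopropyl group there instead, `C[N-:5][N+:4]#[C:7]C1CC1`, with the same ketone as partner. Everything else stays. The swap sits directly on C7, an atom that gains a bond in this step. N5 is two bonds away from C7, across N4, and C8 belongs to the other molecule.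

What does the swap do to the barrier? Does C7-O9, the bond on the changed atom, get somewhere different at the transition state? Does N5-C8, at the other end of the forming ring, move with it? And what about the charges on the reacting atoms?

Barrier first. The level is ωB97M-V/def2-TZVP//B3LYP-D3(BJ)/def2-SVP in the gas phase, the energies are given in electronic energy and a barrier is counted from the separated molecules, unless something else is named. In the calculation, from the cyclopropyl member to the 3-chlorophenyl member the barrier in electronic energy above the separated molecules at ωB97M-V/def2-TZVP//B3LYP-D3(BJ)/def2-SVP in the gas phase goes up by 1.5 kcal/mol, from 2.9 kcal/mol to 4.4 kcal/mol.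

Now the two transition states, read side by side, one atom at a time. At each, the reacting atoms form a ring of five atoms. Charges are IAO charges and bond orders are Wiberg bond orders in the IAO basis, at B3LYP-D3(BJ)/def2-SVP. Where on the path does each one sit? As computed, the transition state is early in both members.

Next bond to ask about: C7-O9, on the changed atom. Then N5-C8. How far has each come, and what charge do C7, N5 and C8 carry? For these, the two members are about the same in the share of its change in bond order that C7-O9 has made, the share of its change in bond order that N5-C8 has made, the charge on C7, the charge on N5 and the charge on C8, all at the transition state.

One reacting atom is still open: O9, the ketone oxygen. On that atom, the charge on O9 at the transition state of the 3-chlorophenyl member, -0.45 e, is more positive than that at the transition state of the cyclopropyl member, -0.48 e.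

Where does the step end for each member? Between the relaxed molecules, the reaction energy in electronic energy between the separate, relaxed molecules of the two sides at ωB97M-V/def2-TZVP//B3LYP-D3(BJ)/def2-SVP in the gas phase for the cyclopropyl member, -57.5 kcal/mol, and that for the 3-chlorophenyl member, -58.3 kcal/mol, are about the same.

Last, the pair of barriers from the geometry calculation itself: the barrier in electronic energy above the separated molecules at B3LYP-D3(BJ)/def2-SVP in the gas phase for the cyclopropyl member, 0.5 kcal/mol, and that for the 3-chlorophenyl member, 0.9 kcal/mol, are about the same.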